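`CC(=O)OC[C@@H:9](C)[C:7](=O)[N:1]=[N+:2]=[N-:6]`

Start at C7. It carries a carbonyl oxygen, the azide chain N1, N2, N6 and the carbon C9. C9 is a stereogenic carbon with one hydrogen, a methyl group and a methylene that leads on to the ester group. Here is the step as drawn: `CC(=O)OC[C@@H:9](C)[C:7](=O)[N:1]=[N+:2]=[N-:6]>>CC(=O)OC[C@@H:9](C)[N:1]=[C:7]=O.[N:2]#[N:6]`. The step drawn here, read from left to right, is a Curtius rearrangement. What must change? Compare the two sides and you see that C9-C7 breaks, C9-N1 forms and N1-N2 breaks, while C7-N1 rises to a double bond and N2 and N6 leave as dinitrogen.

What would you expect from the structures alone? The forecaster reasoned that C9 would shift from C7 to N1 in one concerted move with dinitrogen leaving. The forecaster reasoned that C9 could carry a small positive charge on the way, and that this should ease the shift. The remote ester group was thought to pull only mildly and to raise the barrier a little. The forecaster expected a barrier of the size that thermal decomposition of such azides would call for. The forecaster expected a strongly exothermic step, with dinitrogen formed from a high-energy azide. It reasoned that the new triple bond and the isocyanate system would be far stronger than the bonds lost.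

How high is the climb? To talk about height you need a convention: energies are given in electronic energy at ωB97M-V/def2-TZVP//B3LYP-D3(BJ)/def2-SVP in the gas phase, unless something else is named, and a barrier is counted from the reactant at its lowest located minimum. For this step the calculation gives a barrier of 27.2 kcal/mol in electronic energy above the reactant at its lowest located minimum at ωB97M-V/def2-TZVP//B3LYP-D3(BJ)/def2-SVP in the gas phase. The blind forecast of 28.0 kcal/mol for the barrier in electronic energy above the reactant at its lowest located minimum at ωB97M-V/def2-TZVP//B3LYP-D3(BJ)/def2-SVP in the gas phase came out 0.8 kcal/mol too high, which counts as a hit.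

Does the count have another starting point? The calculation also holds a barrier of 26.7 kcal/mol in electronic energy above the minimum at the reactant end of the path at ωB97M-V/def2-TZVP//B3LYP-D3(BJ)/def2-SVP in the gas phase.

What happens if you keep the geometries and change the level? On the geometries optimised at B3LYP-D3(BJ)/def2-SVP, the saddle point's and those of the minima on both sides, the barrier in electronic energy above the reactant at its lowest located minimum in the gas phase comes to 35.4 kcal/mol at B3LYP-D3(BJ)/def2-SVP, 29.8 kcal/mol at B3LYP/6-31G(d), 40.5 kcal/mol at PBE0-D3(BJ)/def2-SVP and 27.2 kcal/mol at ωB97M-V/def2-TZVP. Now set two of these against the geometry's own level. In electronic energy in the gas phase, the change from B3LYP-D3(BJ)/def2-SVP to B3LYP/6-31G(d)//B3LYP-D3(BJ)/def2-SVP lowers the barrier, counted from the reactant at its lowest located minimum, by 5.7 kcal/mol. Next, in electronic energy in the gas phase, the change from B3LYP-D3(BJ)/def2-SVP to PBE0-D3(BJ)/def2-SVP//B3LYP-D3(BJ)/def2-SVP raises the barrier, counted from the reactant at its lowest located minimum, by 5.1 kcal/mol.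

Last comes the medium: how far does a continuum solvent move the barrier? Take one model first: going from the gas phase to the SMD (solvation model based on density) continuum model of acetonitrile at B3LYP-D3(BJ)/def2-SVP, in electronic energy, moves the barrier, counted from the reactant at its lowest located minimum, by 0.2 kcal/mol, which counts as about the same. Two others come next: going from the gas phase to a conductor-like polarizable continuum model of toluene at B3LYP-D3(BJ)/def2-SVP, in electronic energy, moves the barrier, counted from the reactant at its lowest located minimum, by 0.6 kcal/mol, which counts as about the same, and going from the gas phase to the SMD (solvation model based on density) continuum model of toluene at B3LYP-D3(BJ)/def2-SVP, in electronic energy, moves the barrier, counted from the reactant at its lowest located minimum, by 0.2 kcal/mol, which counts as about the same.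

Where does the step lead? Along the path you arrive at a reaction energy of -55.2 kcal/mol in electronic energy between the minima at the two ends of the path at ωB97M-V/def2-TZVP//B3LYP-D3(BJ)/def2-SVP in the gas phase. Beside it stands a reaction energy of -47.4 kcal/mol in electronic energy between the minima at the two ends of the path at B3LYP-D3(BJ)/def2-SVP in the gas phase. A third figure completes the end of the step: a reaction energy of -54.9 kcal/mol in electronic energy between the separate, relaxed molecules of the two sides at ωB97M-V/def2-TZVP//B3LYP-D3(BJ)/def2-SVP in the gas phase. As to where the step ends, the blind forecast of -42.0 kcal/mol for the reaction energy in electronic energy between the separate, relaxed molecules of the two sides at ωB97M-V/def2-TZVP//B3LYP-D3(BJ)/def2-SVP in the gas phase came out 12.9 kcal/mol too high.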